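`c1ccc([C:5]([O:2][CH2:7][CH:1]=[CH2:3])=[S:8])nc1>>c1ccc([C:5](=[O:2])[S:8][CH2:3][CH:1]=[CH2:7])nc1` and `c1ccc([C:5]([O:2][CH2:7][CH:1]=[CH2:3])=[S:8])cc1>>c1ccc([C:5](=[O:2])[S:8][CH2:3][CH:1]=[CH2:7])cc1`.

Taken from left to right as drawn, the one reaction is a [3,3] rearrangement of an O-allylic thiono compound to the S-allylic thiolo compound, drawn as one step and so is the other.

Both reactions work on the same six atoms: C5, O2 and S8, and the allyl chain C7, C1 and C3. On the left-hand side of the 2-pyridyl member and of the phenyl member, C5 bears a doubly bonded sulfur, S8, and a singly bonded oxygen, O2, and O2 carries the allyl chain through C7, with C1 and C3 as the alkene end. The right-hand side of each is a thioester. It has a new bond, S8-C3, and O2-C7 is gone. C5-O2 rises to a double bond, and S8-C5 drops to a single bond. In the chain, C7-C1 rises to a double bond and C1-C3 drops to a single bond, which makes C7 the alkene end. The group that changes is the aromatic ring on C5: a pyridine ring joined through its carbon next to nitrogen in the 2-pyridyl member, a benzene ring in the phenyl member. On both sides of each reaction this ring sits directly on C5, an atom whose bonds change. The ring nitrogen of the 2-pyridyl member stands two bonds from C5, at the place where the phenyl member has a ring carbon with its hydrogen.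

The four numbers rest on the structures optimised at B3LYP-D3(BJ)/def2-SVP; right-hand side less left-hand side, taken between the reactant and the product, each at its lowest located minimum: that is either member's reaction energy; the four reaction energies are electronic energies, computed for the gas phase; reaction energies are ranked with their signs, the more negative being the lower, and not ranked at 1.0 kcal/mol or less apart.

At M06-2X/def2-TZVP, -13.1 kcal/mol is computed as the reaction energy of the 2-pyridyl member, -10.9 kcal/mol as that of the phenyl member: a difference of 2.2 kcal/mol, and the 2-pyridyl member lies lower.

At ωB97M-V/def2-TZVP the 2-pyridyl member shows a reaction energy of -14.8 kcal/mol, the phenyl member one of -12.2 kcal/mol, so that the 2-pyridyl member lies 2.6 kcal/mol lower.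

Run the phenyl member's reaction forwards and the 2-pyridyl member's backwards, on paper: the energy of that exchange is the phenyl member's reaction energy less the 2-pyridyl member's.

Putting ωB97M-V/def2-TZVP in place of M06-2X/def2-TZVP shifts the 2-pyridyl member's reaction energy by -1.7 kcal/mol and the phenyl member's by -1.3 kcal/mol: the difference goes from +2.2 kcal/mol to +2.6 kcal/mol, a change of 0.4 kcal/mol.

For 143 pairs from 121 reactions of the class, by size, reaction energies shift by 1.6 kcal/mol in the median and differences change by 0.2 kcal/mol; eight in ten differences change by no more than 0.5 kcal/mol; 70 pairs can be ranked at M06-2X/def2-TZVP, and at ωB97M-V/def2-TZVP the ranking is unchanged in 55, reversed in none and lost, as too close, in 15; this pair is part of that count.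

In the case of one more pair from this class, the difference at ωB97M-V/def2-TZVP can be put equal to the one at M06-2X/def2-TZVP, a rule that is off by 0.5 kcal/mol or less eight times out of ten; the ranking is kept in 55 of 70 ranked pairs; one reaction energy alone shifts by 1.6 kcal/mol in the median, at least double the 0.2 kcal/mol of a difference; whether either level is right in itself, these counts do not say.

For this pair the rule is off by 0.4 kcal/mol, a miss within the 0.5 kcal/mol that covers eight pairs in ten; and the 2-pyridyl member keeps the lower reaction energy from M06-2X/def2-TZVP to ωB97M-V/def2-TZVP.

How often such an estimate holds was counted on some computed cases of the class; for further cases it may hold less often.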